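What does the drawing itself settle? In `Clc1ccccc1[N:4]=[N+:3]=[N-:5].C/[CH:8]=[CH:6]/C=O>>C[C@H:8]1[N:5]=[N:3][N:4](c2ccccc2Cl)[C@@H:6]1C=O`, N4 carries the aryl ring, whose chlorine stands on the ring carbon next to the one bearing N4, while N5 is the terminal nitrogen and N3 the central one. On the other partner, C6 carries the aldehyde group and C8 the methyl group.

As drawn, from left to right, this step is a 1,3-dipolar cycloaddition of an azide to an alkene.

Which bonds must change? N4-C6 forms and N5-C8 forms, closing a ring of five atoms. C6-C8 drops to a single bond, and so does N4-N3.

What might be said about the energies from these structures alone? The forecaster reasoned that an aryl azide adds slowly to a simple alkene, and it expected a loss of translational and rotational freedom on the way to the saddle point. The forecaster reasoned that two new sigma bonds replace a carbon-carbon pi bond and an azide pi bond. The forecaster judged that this trade should release a moderate amount of energy.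

A sceptic first asks what any figure refers to: the level is ωB97M-V/def2-TZVP//B3LYP-D3(BJ)/def2-SVP in the gas phase, the energies are given in electronic energy and a barrier is counted from the separated molecules, unless something else is named. How high, then, is the saddle point? The calculation places it at a 17.8 kcal/mol barrier at ωB97M-V/def2-TZVP//B3LYP-D3(BJ)/def2-SVP in the gas phase, in electronic energy, above the separated molecules. On the height of the climb, the blind forecast of 18.5 kcal/mol for the barrier in electronic energy above the separated molecules at ωB97M-V/def2-TZVP//B3LYP-D3(BJ)/def2-SVP in the gas phase turned out 0.7 kcal/mol too high, which counts as a hit.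

Is one figure enough? With zero-point energy included, the step has a 19.0 kcal/mol barrier at ωB97M-V/def2-TZVP//B3LYP-D3(BJ)/def2-SVP in the gas phase, in electronic energy with zero-point energy, above the separated molecules. Enthalpy is the next kind to ask about, and here the step has an 18.3 kcal/mol barrier at ωB97M-V/def2-TZVP//B3LYP-D3(BJ)/def2-SVP in the gas phase, in enthalpy, above the separated molecules. Free energy comes next, and it brings a 32.3 kcal/mol barrier at ωB97M-V/def2-TZVP//B3LYP-D3(BJ)/def2-SVP in the gas phase, in free energy (harmonic, 1 atm), above the separated molecules. The low modes are a separate choice, and treating them after Grimme brings a 33.0 kcal/mol barrier at ωB97M-V/def2-TZVP//B3LYP-D3(BJ)/def2-SVP in the gas phase, in free energy (low modes after Grimme, 1 atm), above the separated molecules.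

What does the reference amount of each species do to these figures? The standard state of a free energy names that reference, here either a fixed gas pressure or a fixed molar concentration of dissolved molecules. On the molar reference, the harmonic treatment yields a 30.4 kcal/mol barrier at ωB97M-V/def2-TZVP//B3LYP-D3(BJ)/def2-SVP in the gas phase, in free energy (harmonic, 1 M), above the separated molecules. With the low modes after Grimme on that same reference, the step shows a 31.1 kcal/mol barrier at ωB97M-V/def2-TZVP//B3LYP-D3(BJ)/def2-SVP in the gas phase, in free energy (low modes after Grimme, 1 M), above the separated molecules.

Where does the step lead?

The path has a -20.1 kcal/mol reaction energy at ωB97M-V/def2-TZVP//B3LYP-D3(BJ)/def2-SVP in the gas phase, in electronic energy, between the minima at the two ends of the path. The path also has a -11.3 kcal/mol reaction energy at B3LYP-D3(BJ)/def2-SVP in the gas phase, in electronic energy, between the minima at the two ends of the path. The two sides have a -27.7 kcal/mol reaction energy at ωB97M-V/def2-TZVP//B3LYP-D3(BJ)/def2-SVP in the gas phase, in electronic energy, between the separate, relaxed molecules of the two sides. The blind forecast of -22.0 kcal/mol for the reaction energy in electronic energy between the separate, relaxed molecules of the two sides at ωB97M-V/def2-TZVP//B3LYP-D3(BJ)/def2-SVP in the gas phase turned out 5.7 kcal/mol too high.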